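A: How high is the barrier in this step?

B: Take the drawing first, and the figure after it. Here is the cobalt hydride alkene complex, with its product behind it: `[CoH:6]<-1(<-[C-]#[O+])(<-[CH2:4]=[CH:3]1CNCCCCN)(<-[C-:1]#[O+])<-[P:2](c1ccccc1)(c1ccccc1)c1ccccc1>>[Co:6](<-[C-]#[O+])(<-[P:2](c1ccccc1)(c1ccccc1)c1ccccc1)(<-[C-:1]#[O+])[C@H:3]([CH3:4])CNCCCCN`

A: What sits on the metal?

B: In the starting complex Co6 carries triphenylphosphine and two carbon monoxide ligands. Co6 also carries the hydride H6 and the alkene C3-C4, held side-on. C4 is the terminal carbon of that alkene, and C3 carries a chain with a secondary amine along it and a primary amine at its end.

A: Which atoms take part?

B: The drawing shows an insertion of an alkene into a cobalt-hydrogen bond that gives the branched alkyl. In the end drawing C3 carries Co6 and the chain, and C4 is a methyl group holding the former H6. C4-H6 forms while Co6-H6 and Co6-C4 turn into an agostic contact.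

A: The drawing leaves some things open. How does the alkene lie against the hydride at the start?

B: The alkene starts lined up with the bond from Co6 to H6.

A: And where does the phosphorus stand on the metal during the step?

B: On Co6, P2 starts opposite H6, and at the end it still stands opposite H6.

A: Which spin state applies?

B: All three points were calculated with paired spins, as a singlet.

A: Before the lengths, what lies behind them?

B: A neural network potential named OrbMol v2 yielded the structures and energies; OrbMol v2 approximates ωB97M-V/def2-TZVPD, and a small network trained at this level on similar steps corrected geometries and energies alike.

A: Now the shape. What happens between C4 and H6, and around them?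

B: C4-H6 runs from 1.67 Å at the top of the barrier to 1.24 Å in the final form. Co6-H6 is 1.47 Å in the starting form, 1.48 Å at the top of the barrier and 1.60 Å in the final form. Co6-C4 is 2.20 Å in the starting form, 2.13 Å at the top of the barrier and 2.13 Å in the final form. The angle Co6-H6-C4 is 85° at the top of the barrier.

A: What about the carbons of the former alkene?

B: C3-C4 is 1.36 Å in the starting form, 1.39 Å at the top of the barrier and 1.46 Å in the final form. At the top of the barrier Co6-C3 is 2.10 Å, in the final form 1.99 Å.

A: And the ligands that stay on the metal?

B: Co6-P2 passes from 2.20 Å in the starting form to 2.18 Å at the top of the barrier and to 2.14 Å in the final form. Co6-C1 is 1.77 Å in the starting form, 1.79 Å at the top of the barrier and 1.81 Å in the final form.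

A: What does the end drawing hide?

B: It is not drawn, but at the end H6 and C4 are still held by Co6, an agostic contact.

A: Back to my question, then: how high is it?

B: Gas-phase electronic energy is meant, measured from the starting minimum. The step has a barrier of 1.5 kcal/mol. The path was followed from a single starting conformer. The end lies 1.6 kcal/mol below the start; the final form faces a barrier of 3.1 kcal/mol for the way back.

A: How far can these figures be trusted?

B: In one direction, forward or back, the barrier lies near the error of the method. Zero-point energy is missing from the electronic energies, and a hydrogen moves in this step.

A: What lies outside this step?

B: Only this step of the cycle was computed. Forms with the ligands rearranged were not computed. No other reactive group of the molecule was tested. The drawing fixed which carbon ends on cobalt, and the calculation did not choose it.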